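`COc1cccc[c:1]1[C:6](=O)[N:7]=[N+:2]=[N-:9]`

In this step C1-N7 forms, while C1-C6 and N7-N2 break. Read from the drawn structures, that is one bond made and two lost. The ring carbon C1 exchanges its partner C6 for N7, the azide nitrogen bound to C6, and C6 keeps its oxygen. C6-N7, a single bond in the acyl azide `COc1cccc[c:1]1[C:6](=O)[N:7]=[N+:2]=[N-:9]`, rises to a double bond in the isocyanate `COc1cccc[c:1]1[N:7]=[C:6]=O`. N2 and N9 leave as `[N:2]#[N:9]`, with N2-N9 as its triple bond. The methoxy group stands on the ring carbon next to C1, and none of its bonds is among those that change.

The saddle point of this step and the minima on both sides were optimised at B3LYP-D3(BJ)/def2-SVP in the gas phase. Those structures were then taken up by two further levels as single points. Three questions are open. How high is the saddle point at the level of the optimisation? What do M06-2X/6-311+G(d,p) and PBE0-D3(BJ)/def2-SVP give for the same step? And how far, and in which direction, does each of these two stand from the first?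

Energies are given in electronic energy at B3LYP-D3(BJ)/def2-SVP in the gas phase, unless something else is named, and a barrier is counted from the reactant at its lowest located minimum. For the level of the optimisation, the calculation gives a barrier in electronic energy above the reactant at its lowest located minimum at B3LYP-D3(BJ)/def2-SVP in the gas phase that comes to 36.2 kcal/mol. The first single point yields a barrier in electronic energy above the reactant at its lowest located minimum at M06-2X/6-311+G(d,p)//B3LYP-D3(BJ)/def2-SVP in the gas phase that comes to 30.0 kcal/mol. The second single point, on those same structures, returns a barrier in electronic energy above the reactant at its lowest located minimum at PBE0-D3(BJ)/def2-SVP//B3LYP-D3(BJ)/def2-SVP in the gas phase that comes to 41.0 kcal/mol.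

The two ends of the step can be treated in the same way, with the azide on one side and the isocyanate and nitrogen on the other. The optimised structures carry a -49.5 kcal/mol reaction energy in electronic energy between the separate, relaxed molecules of the two sides at B3LYP-D3(BJ)/def2-SVP in the gas phase. The first single point brings a -59.6 kcal/mol reaction energy in electronic energy between the separate, relaxed molecules of the two sides at M06-2X/6-311+G(d,p)//B3LYP-D3(BJ)/def2-SVP in the gas phase, and the second brings a -45.5 kcal/mol reaction energy in electronic energy between the separate, relaxed molecules of the two sides at PBE0-D3(BJ)/def2-SVP//B3LYP-D3(BJ)/def2-SVP in the gas phase.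

That leaves the distance of each single point from the level of the optimisation, taken for the barrier. In electronic energy in the gas phase, the change from B3LYP-D3(BJ)/def2-SVP to M06-2X/6-311+G(d,p)//B3LYP-D3(BJ)/def2-SVP lowers the barrier, counted from the reactant at its lowest located minimum, by 6.2 kcal/mol. For the second single point, in electronic energy in the gas phase, the change from B3LYP-D3(BJ)/def2-SVP to PBE0-D3(BJ)/def2-SVP//B3LYP-D3(BJ)/def2-SVP raises the barrier, counted from the reactant at its lowest located minimum, by 4.8 kcal/mol.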